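`CO[C:8](=[O:1])[CH-:7][N+:5]#[C:9]c1ccc(F)cc1>>CO[c:8]1[o:1][c:9](-c2ccc(F)cc2)[n:5][cH:7]1`

`CO[C:8](=[O:1])[CH-:7][N+:5]#[C:9]C(F)F>>CO[c:8]1[o:1][c:9](C(F)F)[n:5][cH:7]1`

Each of the two reactions drawn here, read from left to right, is a ring closure of a C-acyl nitrile ylide to an oxazole.

The single change between the two structures is the group on C9: a 4-fluorophenyl ring in the 4-fluorophenyl member, a difluoromethyl group in the difluoromethyl member. Everything else in the two reactants is drawn alike. Each reactant is an open chain built on a methyl ester: C8 carries the methoxy group and a double bond to O1, and is joined to C7. C7 bears one hydrogen and a formal negative charge and is bonded to N5, which bears a formal positive charge. N5 is joined to C9 by a triple bond. In both members the new bond is C9-O1, which links the carbonyl oxygen to the other end of the chain. C8-O1 drops to a single bond, C7-C8 rises to a double bond, and C9-N5, drawn triple in the reactant, is drawn double in the product. The changed group sits directly on C9, an atom that gains a bond, and its fluorine atoms lie further off. Each product is a neutral oxazole, a five-membered ring with one oxygen and one nitrogen, carrying the methoxy group on C8, a hydrogen on C7 and the changed group on C9.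

Each structure is the one optimised in the gas phase, with the solvent model added by a single-point calculation; either member's barrier starts from the reactant at its lowest located minimum; the numbers compared are electronic energies at B3LYP-D3(BJ)/def2-SVP; a gap is called only where it is larger than 1.0 kcal/mol. The 4-fluorophenyl member's barrier stands at 7.1 kcal/mol and the difluoromethyl member's at 8.6 kcal/mol in the gas phase: the 4-fluorophenyl member has the lower barrier, by 1.5 kcal/mol. The 4-fluorophenyl member comes to a barrier of 9.3 kcal/mol in a conductor-like polarizable continuum model of acetonitrile, the difluoromethyl member to one of 10.4 kcal/mol; the 4-fluorophenyl member's is the lower by 1.1 kcal/mol. The change from the gas phase to the conductor-like model of acetonitrile moves the 4-fluorophenyl member's barrier by +2.2 kcal/mol and the difluoromethyl member's by +1.8 kcal/mol; the difluoromethyl member's barrier less the 4-fluorophenyl member's makes a gap of +1.5 kcal/mol before the change and of +1.1 kcal/mol after, a move of 0.4 kcal/mol. Over 39 counted pairs, made of 40 reactions of this class, a gap moves by 0.5 kcal/mol in the median where a barrier moves by 1.4 kcal/mol (sizes alone), and by 1.1 kcal/mol or less in eight pairs of ten; 22 of the pairs have a gap that is called in the gas phase: in the conductor-like model of acetonitrile the order is kept in 14 of these, turned round in none and too close to call in 8; this pair is among those counted. If a further pair of this class is in question, the gap in the gas phase stands for the gap in the conductor-like model of acetonitrile, give or take 1.1 kcal/mol in eight cases of ten; the barriers themselves move at least twice as far: 1.4 kcal/mol in the median against 0.5 kcal/mol; how true the continuum model is lies outside these numbers. The gap of this pair moves by 0.4 kcal/mol, which lies within the 1.1 kcal/mol that covers eight cases of ten; the 4-fluorophenyl member has the lower barrier in the gas phase and in the conductor-like model of acetonitrile alike: the order holds.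

How often such an estimate holds was counted on some computed cases of the class; for further cases it may hold less often.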